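I have this reaction, `CCC(=O)[C:1]#[N+:5][S-:9].CC(C)(C)[C:2]#[CH:8]>>CCC(=O)[c:1]1[n:5][s:9][cH:8][c:2]1C(C)(C)C`, and I want to know how high its barrier is and how far that barrier differs from one calculation to the next: can you walk me through it?

Let us begin with the bonds. C1-C2 and S9-C8 are the two that have to form, and no bond has to break outright. C1-N5 and C2-C8 are both drawn as triple bonds in the reactants, and each drops to a double bond of the new ring.

Now read the partners one at a time. The three-atom partner is a chain of C1, N5 and S9 in a row. C1 carries the propanoyl group, a ketone carbonyl joined to an ethyl group. N5 bears a formal plus charge and S9 a formal minus charge, so the drawing has charges on neighbouring atoms and a neutral molecule overall. The two ends of that chain are C1 and S9, and those are the atoms that take up the new bonds. The other partner is a terminal alkyne, and its two carbons differ: C2 carries the tert-butyl group, and C8 carries the hydrogen.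

Each alkyne carbon takes one new bond. The drawn product pairs them in one particular way: the carbon with the tert-butyl group joins C1, and the carbon with the hydrogen joins sulfur. Walk round the product and you meet C1, N5, S9, C8, C2 and then C1 again, a five-membered ring. Nitrogen and sulfur stay joined from start to end, and the nitrogen gains no new partner. The propanoyl group stays on C1 and the tert-butyl group stays on C2, both outside the ring, on neighbouring ring atoms. C8 keeps its hydrogen and is now bonded to C2 and to sulfur. The product is neutral, with no formal charge left on N5 or S9.

Each number in a solvent rests on single points at the gas-phase geometries, in electronic energy at B3LYP-D3(BJ)/def2-SVP, and is set against the gas phase; the barrier is counted from the complex of the two partners; up to 0.5 kcal/mol counts as about the same. For this ring closure the calculation gives a barrier of 15.9 kcal/mol in the gas phase. The conductor-like model raises the barrier by 1.1 kcal/mol in acetonitrile and raises it by 0.6 kcal/mol in toluene. SMD raises the barrier by 1.4 kcal/mol in acetonitrile and raises it by 0.7 kcal/mol in toluene. For each solvent the two continuum models, the conductor-like one and SMD, give barriers within 0.5 kcal/mol of each other. Charges are IAO charges. The labelled atoms are C1, N5 and S9 of the three-atom partner and C2 and C8 of the alkyne, and the bonds changing at them are C1-C2 and S9-C8, which form, and C1-N5 and C2-C8, which each drop to a double bond. At the transition state the labelled atoms bear 0.14 e more charge, signs aside, than at the reactant end of the path. In every 100 steps computed alike whose labelled atoms bear over 0.10 e more charge, signs aside, at the transition state, acetonitrile in the conductor-like model lowers the barrier in 64, raises it in 15 and leaves it about the same in 21: this step belongs to the 15 with the higher barrier; in SMD acetonitrile raises this step's barrier.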